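The acetoxy member: `CC(=O)O[C@H:3]1[CH2:5][C:2](c2ccccc2)=[N:4]1>>CC(=O)O/[CH:3]=[N:4]\[C:2](c1ccccc1)=[CH2:5]`. The cyclopropyl member: `c1ccc([C:2]2=[N:4][C@H:3](C3CC3)[CH2:5]2)cc1>>c1ccc([C:2](/[N:4]=[CH:3]\C2CC2)=[CH2:5])cc1`.

The two reactions drawn here belong to one class: read from left to right, each is a four-electron ring opening of a 1-azetine.

Same in both: the reactant is a four-membered ring of three carbons and one nitrogen, with a phenyl group on the carbon of its ring double bond. Going round the ring: C2 carries the phenyl group and is double-bonded to N4, N4 is bonded to C3, C3 to C5, and C5, a plain methylene, is bonded to C2. C3 holds one hydrogen and one further group, and it is a stereocentre as drawn. The bond changes are shared too. C5-C3 breaks, which opens the ring, and no new bond joins atoms that were apart. C5-C2 rises to a double bond, N4-C3 rises to a double bond, and C2-N4 drops to a single bond. The one change between the two is the group on C3. The acetoxy member has an acetoxy group there, bonded through its single-bonded oxygen; the cyclopropyl member has a cyclopropyl group, bonded through a ring carbon. Either way the group sits directly on a reacting atom, the one that loses its bond to C5. Each product is an open chain: methylene C5 double-bonded to C2, which keeps the phenyl group, then N4, then C3 double-bonded to N4 and holding its hydrogen and the changed group.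

The two barriers have the same kind of zero: the reactant at its lowest located minimum; the numbers compared are electronic energies in the gas phase; the geometries come from B3LYP-D3(BJ)/def2-SVP for both levels; at 1.0 kcal/mol or less a gap counts as too close to call.

At B3LYP-D3(BJ)/def2-SVP the calculation gives 39.9 kcal/mol for the acetoxy member and 36.6 kcal/mol for the cyclopropyl member: the cyclopropyl member has the lower barrier, by 3.3 kcal/mol.

The acetoxy member's barrier stands at 39.3 kcal/mol and the cyclopropyl member's at 35.4 kcal/mol at B3LYP-D3(BJ)/def2-TZVP; the cyclopropyl member's is the lower by 3.9 kcal/mol.

From B3LYP-D3(BJ)/def2-SVP to B3LYP-D3(BJ)/def2-TZVP the acetoxy member's barrier moves by -0.6 kcal/mol and the cyclopropyl member's by -1.2 kcal/mol: the gap (the cyclopropyl member's barrier less the acetoxy member's) goes from -3.3 kcal/mol to -3.9 kcal/mol and so moves by 0.6 kcal/mol.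

Among 399 counted pairs that 336 reactions of the class form, barriers move by 1.3 kcal/mol in the median, gaps by 0.3 kcal/mol, each taken without its sign; in eight of ten pairs the gap moves by 1.0 kcal/mol at most; of the 266 pairs whose gap is called at B3LYP-D3(BJ)/def2-SVP, the order at B3LYP-D3(BJ)/def2-TZVP is the same in 243, the reverse in none and too close to call in 23; the count takes in this pair too.

With a further pair of the class in view, take the gap at B3LYP-D3(BJ)/def2-SVP as the estimate of the gap at B3LYP-D3(BJ)/def2-TZVP, usually to within 1.0 kcal/mol; a barrier by itself moves by 1.3 kcal/mol in the median, at least twice as far as a gap (0.3 kcal/mol); these numbers leave aside how near either level comes to the truth.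

With 0.6 kcal/mol, the move of this pair's gap lies within the allowance of 1.0 kcal/mol; and the order stands: the lower barrier is the cyclopropyl member's at B3LYP-D3(BJ)/def2-SVP and at B3LYP-D3(BJ)/def2-TZVP.

How often such an estimate holds was counted on some computed cases of the class; for further cases it may hold less often.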